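Notes to self on this hydrogen shuffle between `C=C(C)[CH:2](C)[OH:4]` and `[H]/[N:9]=[C:5](\C)O`. Start with what sits where. In the alcohol, C2 carries a methyl group, an isopropenyl group, the hydrogen H2 and the hydroxyl oxygen O4, and O4 carries H4. In the other molecule, C5 is double-bonded to N9 and bears a methyl group and a hydroxyl group, while N9 has one hydrogen of its own. The full labelled reaction is `[H]/[N:9]=[C:5](\C)O.C=C(C)[CH:2](C)[OH:4]>>C=C(C)[C:2](C)=[O:4].C[CH:5](O)[NH2:9]`.

Bond bookkeeping from the drawings. C5-H2 forms and N9-H4 forms. H2-C2 breaks and H4-O4 breaks. C2-O4 rises to a double bond, which gives the ketone `C=C(C)[C:2](C)=[O:4]`. C5-N9 drops to a single bond, which gives `C[CH:5]([NH2:9])O`. The reacting atoms C2, H2, C5, N9, H4 and O4 make up a ring of six atoms at the transition state.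

What would one say from the structures alone? The forecaster reasoned that the six-membered arrangement should let both hydrogens pass in a single stage through one saddle point. The forecaster argued that the isopropenyl and methyl groups on C2 would help the new carbonyl group, while the hydroxyl group on C5 would make that carbon a poorer taker of H2. With no catalyst and a carbon-hydrogen bond to break, it expected a costly climb all the same. On sequence, the forecaster thought that H4 would leave O4 ahead of its arrival at N9, because the hydrogen is light and the nitrogen lone pair should already be aimed at it. The saddle point was expected to lie about midway, with both hydrogens partly handed over.

Now along the path. Two conventions to fix: bond orders are Wiberg bond orders in the IAO basis, and barriers are counted from the complex of the two partners; unless something else is named they are given in electronic energy, in the gas phase, at B3LYP-D3(BJ)/def2-SVP.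

At the reactant end the thing to look at is where the two travelling hydrogens stand relative to their old and new partners: at 3% of the stretch of the path in which the bonds change the electronic energy at B3LYP-D3(BJ)/def2-SVP in the gas phase is 24.5 kcal/mol above the complex of the two partners, with C5-H2 at 1.78 Å (bond order 0.07), N9-H4 at 1.59 Å (0.17), H2-C2 at 1.12 Å (0.84), H4-O4 at 0.98 Å (0.71).

Next question: how high is the top, and where does it lie? The climb comes out as a 41.6 kcal/mol barrier in electronic energy above the complex of the two partners at B3LYP-D3(BJ)/def2-SVP in the gas phase. Single points on the same geometry give a 45.3 kcal/mol barrier in electronic energy above the complex of the two partners at ωB97M-V/def2-TZVP//B3LYP-D3(BJ)/def2-SVP in the gas phase. For the height, the blind forecast of 38.0 kcal/mol for the barrier in electronic energy above the complex of the two partners at B3LYP-D3(BJ)/def2-SVP in the gas phase lies 3.6 kcal/mol under the calculated value. As to location, the transition state lies at 35% of the stretch of the path in which the bonds change. The blind forecast that the transition state would be central holds: judged by how far the bond changes have come, the transition state is central.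

Beyond the top, check the same four distances again, this time on the product side of the saddle: at 51% of the stretch of the path in which the bonds change the electronic energy at B3LYP-D3(BJ)/def2-SVP in the gas phase is 34.3 kcal/mol above the complex of the two partners, with C5-H2 at 1.18 Å (bond order 0.69), N9-H4 at 1.05 Å (0.77), H2-C2 at 1.57 Å (0.20), H4-O4 at 1.55 Å (0.14).

Do the two bonds of H4 change one after the other? Both midpoints are available: H4-O4 reaches half of its change at 30% of the stretch of the path in which the bonds change, and N9-H4 reaches half of its change at 30% of that stretch. Regarding the sequence, the blind forecast that H4-O4 would change before N9-H4 along the path stays open: the calculation does not settle it.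

Last item, the overall form of the profile: the forecast that the path would run in one stage holds: the path has a single stage.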